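`C[Se@:2]([CH2:9][C:1](c1c(F)c(F)c(F)c(F)c1F)=[CH2:5])=[O:8]`

When people quote the barrier of this selenium step, which number do they mean, and how high is it?

Let us begin with the drawing. Se2 carries a methyl group and the oxygen O8, and it is also bonded to the methylene carbon C9. C9 is joined to C1, which bears the pentafluorophenyl group. C1 is double-bonded to C5, a methylene end. The step as drawn is `C[Se@:2]([CH2:9][C:1](c1c(F)c(F)c(F)c(F)c1F)=[CH2:5])=[O:8]>>C[Se:2][O:8][CH2:5][C:1](c1c(F)c(F)c(F)c(F)c1F)=[CH2:9]`. Compare the two sides. C5-O8 forms and C9-Se2 breaks. C1-C9 rises to a double bond, C5-C1 drops to a single bond, and Se2-O8 drops to a single bond. On the right, O8 stands between Se2 and C5. At the transition state the atoms Se2, C9, C1, C5 and O8 form a ring of five atoms.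

The step drawn here, read from left to right, is a [2,3]-sigmatropic rearrangement of an allylic sulfoxide or selenoxide (the Mislow-Evans type).

Before any calculation, what might one think? The forecaster reasoned that no charges would be created, and from that it expected an easy step. It argued that the longer selenium bonds would make the cyclic transition state loose. The forecaster thought that the pentafluorophenyl group would lower the barrier a little. It reasoned that a weak, polar selenium-oxygen double bond and a carbon-selenium bond would be traded for a carbon-oxygen single bond and a selenium-oxygen single bond. That trade was expected to make the reaction clearly downhill.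

Now to your question. One saddle point can carry several correct numbers, so we first fix what is being counted. The setting, unless another is named: electronic energy, ωB97M-V/def2-TZVP//B3LYP-D3(BJ)/def2-SVP, the gas phase, with a barrier measured from the reactant at its lowest located minimum. The calculation arrives at a 17.6 kcal/mol barrier in electronic energy above the reactant at its lowest located minimum at ωB97M-V/def2-TZVP//B3LYP-D3(BJ)/def2-SVP in the gas phase. The blind forecast of 12.0 kcal/mol for the barrier in electronic energy above the reactant at its lowest located minimum at ωB97M-V/def2-TZVP//B3LYP-D3(BJ)/def2-SVP in the gas phase proved 5.6 kcal/mol too low.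

Next, where does the count begin? The path has a minimum of its own at the reactant end, and a count can start from there as well. Counted from that point, the saddle point carries a 16.1 kcal/mol barrier in electronic energy above the minimum at the reactant end of the path at ωB97M-V/def2-TZVP//B3LYP-D3(BJ)/def2-SVP in the gas phase.

Then keep the structures and change the level of theory. With the saddle point and the minima on both sides kept as optimised at B3LYP-D3(BJ)/def2-SVP, the barrier in electronic energy above the reactant at its lowest located minimum in the gas phase comes to 10.3 kcal/mol at B3LYP-D3(BJ)/def2-SVP, 10.0 kcal/mol at B3LYP/6-31G(d), 15.7 kcal/mol at ωB97X-D/def2-SVP, 18.8 kcal/mol at ωB97X-D/def2-TZVP and 17.6 kcal/mol at ωB97M-V/def2-TZVP. Each of these can be set against the level that produced the geometries. Taking them in turn, going from B3LYP-D3(BJ)/def2-SVP to B3LYP/6-31G(d)//B3LYP-D3(BJ)/def2-SVP, in electronic energy in the gas phase, moves the barrier, counted from the reactant at its lowest located minimum, by 0.3 kcal/mol: the two values count as about the same. Next, going from B3LYP-D3(BJ)/def2-SVP to ωB97X-D/def2-SVP//B3LYP-D3(BJ)/def2-SVP, in electronic energy in the gas phase, raises the barrier, counted from the reactant at its lowest located minimum, by 5.4 kcal/mol. And for the third, going from B3LYP-D3(BJ)/def2-SVP to ωB97X-D/def2-TZVP//B3LYP-D3(BJ)/def2-SVP, in electronic energy in the gas phase, raises the barrier, counted from the reactant at its lowest located minimum, by 8.5 kcal/mol.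

Finally, where does the step lead? The step shows a reaction energy that comes to -13.4 kcal/mol in electronic energy between the reactant and the product, each at its lowest located minimum at ωB97M-V/def2-TZVP//B3LYP-D3(BJ)/def2-SVP in the gas phase. The blind forecast of -12.0 kcal/mol for the reaction energy in electronic energy between the reactant and the product, each at its lowest located minimum at ωB97M-V/def2-TZVP//B3LYP-D3(BJ)/def2-SVP in the gas phase proved 1.4 kcal/mol too high, which counts as a hit. The path has a reaction energy that comes to -14.9 kcal/mol in electronic energy between the minima at the two ends of the path at ωB97M-V/def2-TZVP//B3LYP-D3(BJ)/def2-SVP in the gas phase. The path shows a reaction energy that comes to -18.7 kcal/mol in electronic energy between the minima at the two ends of the path at B3LYP-D3(BJ)/def2-SVP in the gas phase.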